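Two bonds have to be made in `C/[N:3]=[N+:6](\C)[N-:7]C.C/[CH:2]=[CH:1]\C>>C[N:3]1[N:6](C)[N:7](C)[C@@H:1](C)[C@H:2]1C`: N3-C2 and N7-C1. The step drawn here, read from left to right, is a 1,3-dipolar cycloaddition of an azimine to an alkene. Nothing is cut outright, but two drawn double bonds are given up: N3-N6 drops to a single bond, and C2-C1 drops to a single bond. The azimine `C/[N:3]=[N+:6](\C)[N-:7]C` is an open chain of three nitrogens, N3, N6 and N7, with one methyl group on each. N3 is double-bonded to the middle atom N6, which carries the formal positive charge, and N6 is single-bonded to N7, which carries the formal negative charge. The two ends of this chain, N3 and N7, are the atoms that take up the new bonds. In the alkene `C/[CH:2]=[CH:1]\C`, C2 and C1 share the double bond, each carbon holds one methyl group and one hydrogen, and the two methyl groups are drawn cis. The product `C[C@@H:2]1[C@H:1](C)[N:7](C)[N:6](C)[N:3]1C` has a new saturated ring of five atoms, three nitrogens in a row and two carbons. Each nitrogen now has three single bonds and no formal charge, and C1 and C2 each bear a nitrogen, the other ring carbon, a methyl group and a hydrogen. Both barriers count from the separated molecules, at B3LYP-D3(BJ)/def2-SVP, with geometries and harmonic frequencies of that level, as ideal gases at 298.15 K and 1 atm each; in this class two molecules meet at the saddle point. From electronic to Gibbs free energy a barrier adds three changes: zero-point energy, thermal enthalpy, and entropy times minus the temperature. A correction of +13.5 kcal/mol leads from this step's barrier of 20.2 kcal/mol in electronic energy to 33.7 kcal/mol in free energy. Two molecules become one unit at the saddle point, so free motion turns into vibration: the entropy term alone comes to +13.2 kcal/mol. Counted over 198 of the class's steps, the correction has a median of +15.4 kcal/mol; the middle four fifths reach from +14.1 kcal/mol to +16.4 kcal/mol; the step told here lies under that range. An estimate for a further step of the class: its electronic barrier and 15.4 kcal/mol on top, give or take 1.3 kcal/mol; at least four counted steps in five bear that out. Checked on this step itself: 35.6 kcal/mol from the rule, 33.7 kcal/mol from the calculation, a distance of 1.9 kcal/mol, outside the margin.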